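Two bonds have to be made in `C=CC[N+:4](=[CH2:8])[O-:1].C[C:7](C(F)(F)F)=[CH2:3]>>C=CC[N:4]1[CH2:8][CH2:3][C@@:7](C)(C(F)(F)F)[O:1]1`: C8-C3 and O1-C7. No bond breaks as drawn. C8-N4 drops to a single bond, and C3-C7 drops to a single bond.

Start with the two molecules on the left. `C=CC[N+:4](=[CH2:8])[O-:1]` is a nitrone: N4 carries an allyl group, a double bond to the methylene end C8, and a single bond to O1. N4 is drawn with the positive charge and O1 with the negative one. `[CH2:3]=[C:7](C)C(F)(F)F` is an alkene with a methylene end at C3. Its other alkene carbon, C7, holds a methyl group and a trifluoromethyl group.

Now read across to the right side. The product as drawn pairs C8 with C3, so O1 ends up on C7, the carbon with the methyl and trifluoromethyl groups. Walk round the product from N4 to C8, C3, C7 and O1, and back to N4: that is a ring of five atoms, an isoxazolidine. N4 keeps its three neighbours, the allyl carbon, C8 and O1, and it no longer bears a formal charge. Neither does O1, which now has C7 as its second neighbour. C8 and C3 each keep their two hydrogens and become ring methylene groups, so no hydrogen moves in this step. The double bond of the allyl group stays as it is, and none of its atoms carries a label. C7 ends up with four different neighbours, O1, C3, the methyl group and the trifluoromethyl group, and the product is drawn with one configuration there.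

The transition state is endo, and at this saddle point the reacting atoms form a ring of five atoms. Endo and exo go by the alkene's methyl group here, and not by its trifluoromethyl group. How high is the pass to the product?

Each number in a solvent rests on single points at the gas-phase geometries, in electronic energy at B3LYP-D3(BJ)/def2-SVP, and is set against the gas phase; the barrier is counted from the complex of the two partners; up to 0.5 kcal/mol counts as about the same. The calculation gives a barrier of 12.3 kcal/mol in the gas phase. With the conductor-like model, acetonitrile raises the barrier by 1.0 kcal/mol; toluene raises it by 0.6 kcal/mol. With SMD, acetonitrile raises the barrier by 0.6 kcal/mol; toluene raises it by 0.2 kcal/mol: the second counts as about the same as in the gas phase. The conductor-like model and SMD lie within 0.5 kcal/mol of each other in the barrier, for each solvent. The charges are IAO charges. The labelled atoms are O1, N4 and C8 of the nitrone and C3 and C7 of the alkene; at them C8-C3 and O1-C7 form, C8-N4 drops to a single bond, and C3-C7 drops to a single bond. The labelled atoms bear 0.21 e less charge, whatever its sign, at the transition state than at the reactant end of the path. In every 100 steps computed alike whose labelled atoms bear over 0.10 e less charge, signs aside, at the transition state, acetonitrile in the conductor-like model lowers the barrier in 31, raises it in 33 and leaves it about the same in 36: this step belongs to the 33 with the higher barrier; in SMD acetonitrile raises this step's barrier.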